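Notes to self on what "the barrier" means for `CS[C:3](=[S:2])[O:5][C@@H:4](C)[CH3:7]>>CS[C:3]([SH:2])=[O:5].C[CH:4]=[CH2:7]`. Start from the drawing. C3 carries a methylthio group, the doubly bonded S2, and O5. O5 is tied to C4, which bears one methyl group plus the methyl carbon C7 that holds H7. Counting C3, S2, H7, C7, C4 and O5 gives a ring of six atoms. H7-S2 forms, H7-C7 breaks and C4-O5 breaks. C7-C4 rises to a double bond, and the products are `CSC(=O)S` and `C=CC`.

What would one guess from this alone? The forecaster reasoned that the electrons move round the ring with no charged or radical stop on the way. It reasoned that the swap of a carbon-sulfur double bond for a carbon-oxygen double bond should help. The forecaster thought the methyl group on C4 should ease the cleavage at that carbon. It expected a cost from the eclipsed arrangement of the two breaking bonds and from moving hydrogen between atoms of unlike size. For the reaction energy the forecaster argued that the new sulfur-hydrogen bond and the alkene pi bond would not pay back the lost carbon-oxygen single bond (a mistaken tally, as they fall short only when the broken carbon-hydrogen bond is counted too), so it expected the products to lie above the reactant.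

Convention for everything below: barriers are counted from the reactant at its lowest located minimum; unless something else is named they are given in electronic energy, in the gas phase, at M06-2X/def2-TZVP//B3LYP-D3(BJ)/def2-SVP. This level gives a 44.1 kcal/mol barrier. On the height, the forecast of 38.0 kcal/mol for the barrier came out 6.1 kcal/mol too low. On the balance of the two sides, the blind forecast of 6.0 kcal/mol for the reaction energy between the separate, relaxed molecules of the two sides at M06-2X/def2-TZVP came out 10.8 kcal/mol too low.

Now change the kind of energy. Zero-point energy is the vibrational energy left in every mode at absolute zero. Here going from electronic energy to electronic energy with zero-point energy lowers the barrier by 4.5 kcal/mol. Enthalpy adds the thermal energy content. With it the calculation gives a 39.7 kcal/mol barrier in enthalpy above the reactant at its lowest located minimum at M06-2X/def2-TZVP//B3LYP-D3(BJ)/def2-SVP in the gas phase. Free energy adds the entropy term, with all vibrations harmonic. Then going from electronic energy to free energy (harmonic, 1 atm) lowers the barrier by 5.1 kcal/mol. The Grimme treatment blends each vibration's entropy between harmonic oscillator and free rotor, with a greater rotor share for softer vibrations. That gives a 39.6 kcal/mol barrier in free energy (low modes after Grimme, 1 atm) above the reactant at its lowest located minimum at M06-2X/def2-TZVP//B3LYP-D3(BJ)/def2-SVP in the gas phase.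

Second choice, the starting point. Counted from the end of the path itself, the calculation gives a 41.9 kcal/mol barrier in electronic energy above the minimum at the reactant end of the path at M06-2X/def2-TZVP//B3LYP-D3(BJ)/def2-SVP in the gas phase.

Third choice, the level of theory: on this one geometry the barrier in electronic energy above the reactant at its lowest located minimum comes to 36.5 kcal/mol at B3LYP-D3(BJ)/def2-SVP, 34.7 kcal/mol at B3LYP-D3(BJ)/def2-TZVP, 39.1 kcal/mol at PBE0-D3(BJ)/def2-SVP and 44.1 kcal/mol at M06-2X/def2-TZVP.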